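The four-membered ring of `CC(C)C[C@:1]1(C(F)(F)F)[CH2:5][C:4](=O)[O:7]1` carries two groups on one carbon: C1 holds a trifluoromethyl group and an isobutyl group, and its two remaining bonds run to the ring atoms C5 and O7. The other ring atoms are C5, a methylene carbon with two hydrogens, and C4, a carbonyl carbon joined to both C5 and O7. The step as drawn is `CC(C)C[C@:1]1(C(F)(F)F)[CH2:5][C:4](=O)[O:7]1>>CC(C)C[C:1](C(F)(F)F)=[CH2:5].O=[C:4]=[O:7]`. As drawn, from left to right, this step is a loss of carbon dioxide from a beta-lactone ([2+2] cycloreversion to an alkene). The right-hand side holds two molecules. The first, `CC(C)C[C:1](C(F)(F)F)=[CH2:5]`, is a terminal alkene in which C1 bears the trifluoromethyl and isobutyl groups and C5 is the methylene end. The second, `O=[C:4]=[O:7]`, is carbon dioxide, with C4 at its centre and O7 as one of its two oxygens. Two bonds break: C5-C4 and C1-O7. C5-C1 rises to a double bond, and O7-C4 rises to a double bond. No pair of atoms unbonded in the ring is bonded on the product side. The stereocentre drawn at C1 has no counterpart in the alkene.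

Each reaction energy is taken between the separate, relaxed molecules of the two sides; electronic energies in the gas phase are used throughout; both levels are run on one set of geometries, from B3LYP-D3(BJ)/def2-SVP. This step's reaction energy reads -13.8 kcal/mol at B3LYP/def2-SVP and -9.4 kcal/mol at B3LYP-D3(BJ)/def2-SVP; the shift is +4.4 kcal/mol. Among the 172 steps counted for this class, the median shift is +4.2 kcal/mol, with eight of ten between +3.4 kcal/mol and +4.8 kcal/mol; this step is among those counted and lies inside that span. Given a further step of the class, the estimate of the reaction energy at B3LYP-D3(BJ)/def2-SVP is the value at B3LYP/def2-SVP plus 4.2 kcal/mol, with a margin of 0.8 kcal/mol (how far the span above reaches from its median); the margin is on the shift between the two levels alone, not on how accurate either level is. Worked on this step, -13.8 kcal/mol plus 4.2 kcal/mol makes -9.6 kcal/mol; the value computed at B3LYP-D3(BJ)/def2-SVP is -9.4 kcal/mol, 0.2 kcal/mol away, inside the margin.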